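What can be read off the drawing before any number is asked for? The reactant `C#C[C:1](/[N:9]=[C:2](\C)CO)=[CH2:5]` is an open chain of four reacting atoms. C5 is a terminal methylene carbon joined to C1. C1 also bears an ethynyl group and the nitrogen N9. N9 is joined in turn to C2, and C2 carries a methyl group and a hydroxymethyl group. In the product `C#C[C:1]1=[N:9][C:2](C)(CO)[CH2:5]1` the two ends of the chain are joined, so a ring of four atoms closes. C2-C5 forms. C1-C5 drops to a single bond, C1-N9 rises to a double bond, and C2-N9 drops to a single bond.

What would one make of this from the structures alone? The forecaster reasoned that the two ends would have to rotate until their lobes overlap. It reasoned that closing a small ring should be costly, and that the twisting chain should give up part of its conjugation with the ethynyl group. The forecaster thought that turning the trigonal C2 into a quaternary carbon should add to the cost, and that the hydroxyl group would give no help. The closure should therefore run against the energy, in the forecaster's view, and the transition state was expected to look like the ring. The forecaster argued that no second event would come behind the ring closure, so the path should pass over a single saddle.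

Two conventions have to be known before anything is quoted. For the energies, the level is B3LYP-D3(BJ)/def2-SVP in the gas phase and the energies are given in electronic energy, unless something else is named; a barrier is counted from the minimum at the reactant end of the path. For the bonds, charges are IAO charges and bond orders are Wiberg bond orders in the IAO basis.

Where do the two ends stand on the reactant side of the path? The thing to look at is the gap between C2 and C5: 27% into the stretch of the path in which the bonds change, the electronic energy at B3LYP-D3(BJ)/def2-SVP in the gas phase stands at 33.0 kcal/mol above the minimum at the reactant end of the path; C2-C5 is 2.39 Å long (bond order 0.18).

How high is the top? The calculation gives a barrier of 41.1 kcal/mol in electronic energy above the minimum at the reactant end of the path at B3LYP-D3(BJ)/def2-SVP in the gas phase. Does a second method move that figure? It gives a barrier of 41.2 kcal/mol in electronic energy above the minimum at the reactant end of the path at ωB97M-V/def2-TZVP//B3LYP-D3(BJ)/def2-SVP in the gas phase. On the height: the blind forecast of 38.0 kcal/mol for the barrier in electronic energy above the minimum at the reactant end of the path at B3LYP-D3(BJ)/def2-SVP in the gas phase came out 3.1 kcal/mol too low.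

Where on the path does that top lie? By the calculation, the transition state comes at 54% of the stretch of the path in which the bonds change. On the position: the blind forecast that the transition state would be late does not hold: judged by how far the bond changes have come, the transition state is central.

What remains to be checked is the product side, again at the contact between the two former chain ends: 97% into the stretch of the path in which the bonds change, the electronic energy at B3LYP-D3(BJ)/def2-SVP in the gas phase stands at 20.6 kcal/mol above the minimum at the reactant end of the path; C2-C5 is 1.75 Å long (bond order 0.90).

One question is left, the shape of the profile between these points: the blind forecast that the path would run in one stage holds: the path runs in one stage.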